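What happens to this diazo ketone when it gives up its nitrogen, and how high is the barrier for that? Start with what is drawn: `CCC[C@H:4](C(C)C)[C:7](=O)[CH:9]=[N+:3]=[N-:5]>>CCC[C@H:4](C(C)C)[CH:9]=[C:7]=O.[N:3]#[N:5]`. The step drawn here, read from left to right, is a Wolff rearrangement.

Now take the groups on the reacting atoms, one atom at a time. C4 is a stereocentre: it bears a hydrogen, a propyl group and an isopropyl group, and its fourth bond goes to C7. C7 is the carbonyl carbon, with its oxygen double-bonded and a single bond on to C9. C9 bears one hydrogen and is the diazo carbon: it is double-bonded to N3, and N3 is double-bonded to the terminal N5. The formal charges sit on these two nitrogens, plus on N3 and minus on N5. The propyl and isopropyl groups hold only carbon and hydrogen.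

Now the bonds, all in the same step. C9-N3 breaks, and the two nitrogens leave as a free molecule of dinitrogen, in which N3-N5 is a triple bond. C4-C7 breaks as well, and a new bond C4-C9 forms, so the carbon C4 changes its partner from C7 to C9 and takes its hydrogen, propyl and isopropyl groups along. C7-C9 rises to a double bond, which makes the organic product a ketene: C7 now bears only C9 and the oxygen, and C9 bears C4 and its hydrogen. The stereo mark at C4 as drawn is the same on both sides, with C9 in the place of C7.

Barriers from the reactant at its lowest located minimum, in electronic energy, in the gas phase, on geometries optimised at B3LYP-D3(BJ)/def2-SVP. 35.6 kcal/mol at M06-2X/def2-TZVP, 31.6 kcal/mol at ωB97M-V/def2-TZVP: this step's barrier moves by -4.0 kcal/mol between the two. Over 97 steps of the class, computed alike, that change has a median of -4.0 kcal/mol; its middle eight tenths run from -4.3 kcal/mol to -3.7 kcal/mol: this step lies inside that span. For a next step of this class computed alike: add the class's median to the barrier at M06-2X/def2-TZVP and allow for 0.3 kcal/mol: so near the sum came to the barrier at ωB97M-V/def2-TZVP in eight of ten or more of these steps. Tried on this step: 31.6 kcal/mol expected, 31.6 kcal/mol found at ωB97M-V/def2-TZVP: off by 0.0 kcal/mol, inside the allowance.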